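Which groups sit on the reacting atoms of `[CH2:4]=[S+:5][O-:8].C[C:2]#[C:6]c1cccc([N+](=O)[O-])c1>>C[C:2]1=[C:6](c2cccc([N+](=O)[O-])c2)[CH2:4][S:5][O:8]1`? C4 is a methylene end with two hydrogens, and it is double-bonded to S5. C2 carries a methyl group. C6 carries a phenyl ring with a nitro group in the meta position to C6.

As drawn, from left to right, this step is a 1,3-dipolar cycloaddition of a sulfine (a thiocarbonyl oxide) to an alkyne.

What is each molecule? On the left, `[CH2:4]=[S+:5][O-:8]` is an open chain of three heavy atoms: C4 is joined to S5, which bears a formal positive charge, and S5 is joined to O8, which bears a formal negative charge. Its partner, the alkyne `C[C:2]#[C:6]c1cccc([N+](=O)[O-])c1`, has a different group at each end of its triple bond. On the right, `C[C:2]1=[C:6](c2cccc([N+](=O)[O-])c2)[CH2:4][S:5][O:8]1` is one neutral molecule built on a ring of five atoms, which runs C2, C6, C4, S5, O8 and back to C2.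

Which bonds are new? Two bonds form. C4-C6 links the methylene carbon to the alkyne carbon that bears the aryl group, and O8-C2 links the oxygen to the alkyne carbon that bears the methyl group.

Which bonds are gone? None breaks outright, as drawn. C4-S5 drops to a single bond, and C6-C2 drops to a double bond.

What does the product carry at these atoms? S5 has two neighbours, C4 and O8, and neither it nor O8 bears a formal charge. Neither C2 nor C6 carries a hydrogen.

One set of geometries, optimised at B3LYP-D3(BJ)/def2-SVP, serves both levels; the comparison is of electronic energies in the gas phase; reaction energies are differences between the separate, relaxed molecules of the two sides.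

For this step the calculation gives a reaction energy of -55.9 kcal/mol at B3LYP/def2-SVP and of -64.0 kcal/mol at B3LYP-D3(BJ)/def2-SVP: the reaction energy shifts by -8.1 kcal/mol.

Among the 679 steps counted for this class, the median shift is -8.7 kcal/mol and eight of ten fall between -10.6 kcal/mol and -6.5 kcal/mol; this step is among those counted and lies inside that span.

For a further step of this class, take 8.7 kcal/mol off the value at B3LYP/def2-SVP, and the result estimates that step's reaction energy at B3LYP-D3(BJ)/def2-SVP, give or take 2.2 kcal/mol, as far as that span reaches from the median; the margin tells how well the one level can stand in for the other in this class, not how accurate either is.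

For this step the rule yields -55.9 kcal/mol less 8.7 kcal/mol, that is -64.6 kcal/mol, where B3LYP-D3(BJ)/def2-SVP gives -64.0 kcal/mol; the two values lie 0.6 kcal/mol apart, inside the margin. The def2-SVP basis is too small for the bonds of oxidised sulfur. This step's reaction energy is better taken from ωB97M-V/def2-TZVP, which on the same geometries gives -51.5 kcal/mol.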